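Trust the drawing before anything else, and check it atom by atom: `C/[N:2]=[CH:8]/[O:6][c:5]1ccc(-c2ccccc2F)cn1>>C[N:2]([CH:8]=[O:6])[c:5]1ccc(-c2ccccc2F)cn1`. On the left, N2 carries a methyl group and is drawn double to C8, a carbon with one hydrogen. C8 is joined to O6, and O6 is joined to C5, a pyridine ring carbon that stands next to the ring nitrogen. The fluorophenyl group sits on the ring carbon para to C5. On the right, N2 carries the methyl group, C8 and C5, and C8 is drawn double to O6. C5-N2 forms and C5-O6 breaks. As drawn, from left to right, this step is a Chapman rearrangement.

What should such a drawing lead one to expect? The forecaster pictured N2 swinging toward C5. The forecaster reasoned that the attack at C5 would cost the ring energy. It reasoned that the ring nitrogen next to C5 should take up negative charge and ease the climb. The forecaster judged the barrier from the balance of the two. It reasoned that negative charge in the ring would loosen the carbon-oxygen bond, so C5-N2 should form ahead of the C5-O6 cleavage. The forecaster expected a central transition state, and it expected one continuous stage over a single saddle.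

Now each of those claims goes to the calculation. Here the level is B3LYP-D3(BJ)/def2-SVP in the gas phase, energies are told in electronic energy and a barrier is measured from the minimum at the reactant end of the path, save where something else is named. Bond orders are Wiberg bond orders in the IAO basis and charges are IAO charges.

How far apart do C5 and N2 stand on the climb? At 3% of the stretch of the path in which the bonds change, the electronic energy at B3LYP-D3(BJ)/def2-SVP in the gas phase is 20.6 kcal/mol above the minimum at the reactant end of the path, with C5-N2 at 2.20 Å (bond order 0.08), C5-O6 at 1.43 Å (0.90).

Where does the transition state lie? The transition state comes at 34% of the stretch of the path in which the bonds change.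

And how high is that saddle? The calculation gives a barrier that comes to 39.9 kcal/mol in electronic energy above the minimum at the reactant end of the path at ωB97M-V/def2-TZVP//B3LYP-D3(BJ)/def2-SVP in the gas phase. Beside it stands a barrier that comes to 38.3 kcal/mol in electronic energy above the minimum at the reactant end of the path at B3LYP-D3(BJ)/def2-SVP in the gas phase. The blind forecast of 33.0 kcal/mol for the barrier in electronic energy above the minimum at the reactant end of the path at B3LYP-D3(BJ)/def2-SVP in the gas phase came out 5.3 kcal/mol too low.

On the place of the saddle, the blind forecast that the transition state would be central holds: at the transition state the two forming and breaking bonds stand, on average, at 44% of their change in bond order; under 40% counts as early and over 60% as late, so it is central; the per cent of the stretch measures something else, the place on the way.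

Which of the two moves ahead, C5-N2 or C5-O6? The blind forecast that C5-N2 would change before C5-O6 along the path does not hold: along the path C5-N2 and C5-O6 change together.

Where does each bond reach the midpoint of its change? C5-N2 has made half of its change by 36% of the stretch of the path in which the bonds change, and C5-O6 has made half of its change by 37% of that stretch.

The blind forecast that the path would run in one stage holds: the path runs in one stage.

How much of C5-O6 remains past the saddle, and how tight is C5-N2 there? At 74% of the stretch of the path in which the bonds change, the electronic energy at B3LYP-D3(BJ)/def2-SVP in the gas phase is 1.2 kcal/mol above the minimum at the reactant end of the path, with C5-N2 at 1.48 Å (bond order 0.92), C5-O6 at 2.25 Å (0.04). The point at 74% of that stretch is not the path's end: its energy stands 26.3 kcal/mol above the minimum at the product end of the path. Across the whole step the calculation finds a reaction energy of -25.1 kcal/mol in electronic energy between the minima at the two ends of the path at B3LYP-D3(BJ)/def2-SVP in the gas phase.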